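Look first at what is drawn. In `Fc1ccccc1[C@H:8]1[CH:1]=[CH:9][CH2:2][N:3]=[N:5]1` the ring carbon C8 carries a 2-fluorophenyl group, and in `C[C@H:8]1[CH:1]=[CH:9][CH2:2][N:3]=[N:5]1` the same carbon carries a methyl group. C8 is also bonded to N5, and across the nitrogen pair N3 is bonded to C2, a plain methylene carbon with no group on it. Each starting material is a six-membered ring holding a nitrogen-nitrogen double bond. To lose dinitrogen, C8-N5 and C2-N3 break, C8-C1 and C9-C2 rise to double bonds, N3-N5 rises to a triple bond, and C1-C9 drops to a single bond, with N3 and N5 leaving as dinitrogen. The one change between the two reactions sits on C8, an atom that loses a bond.

The forecaster reasoned that the methyl group would offer C8 only weak help. The forecaster reasoned that the aryl ring should conjugate with the developing C8-C1 double bond. It reasoned that the aryl-diene product would lie lower in energy than an isolated diene, so the transition state should gain more than the ring would. The forecaster expected the ortho fluorine to trim that benefit, but that benefit should survive. The forecaster concluded that the 2-fluorophenyl member should have the lower barrier. It expected the gap to be limited because only one of the two breaking bonds would stand next to the aryl ring.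

Unless something else is named, an energy here is an electronic energy at ωB97M-V/def2-TZVP on geometries from B3LYP-D3(BJ)/def2-SVP in the gas phase, and a barrier is counted from the reactant at its lowest located minimum. As to the order of the two members, the blind forecast that the 2-fluorophenyl member would have the lower barrier holds: the barrier in electronic energy above the reactant at its lowest located minimum at ωB97M-V/def2-TZVP//B3LYP-D3(BJ)/def2-SVP in the gas phase for the 2-fluorophenyl member, 10.3 kcal/mol, is lower than that for the methyl member, 11.8 kcal/mol. The blind forecast of 2.5 kcal/mol for the gap by which the 2-fluorophenyl member would lie below the other, both barriers taken in electronic energy above the reactant at its lowest located minimum at ωB97M-V/def2-TZVP//B3LYP-D3(BJ)/def2-SVP in the gas phase, came out 1.0 kcal/mol too large, which counts as a hit. Set side by side in the calculation, the barrier in electronic energy above the reactant at its lowest located minimum at ωB97M-V/def2-TZVP//B3LYP-D3(BJ)/def2-SVP in the gas phase of the 2-fluorophenyl member lies 1.5 kcal/mol below that of the methyl member.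

With the energies in hand, the two transition states are worth a look. The bond orders are of Wiberg's kind, in the IAO basis and the charges are IAO charges, at B3LYP-D3(BJ)/def2-SVP. The transition state is early in both members. The group sits on C8. The bond to ask about next is C8-N5. C8-N5 at the transition state of the 2-fluorophenyl member, 1.91 Å, is longer than that bond at the transition state of the methyl member, 1.85 Å. Across the nitrogen pair stands C2-N3, the other bond that breaks. C2-N3 at the transition state of the 2-fluorophenyl member, 1.69 Å, is shorter than that bond at the transition state of the methyl member, 1.80 Å.

Each structure can also be read on its own. For the 2-fluorophenyl member, C8-N5 at the transition state of the 2-fluorophenyl member, 1.91 Å, is longer than C2-N3, 1.69 Å. For the methyl member, C2-N3 at the transition state of the methyl member, 1.80 Å, is shorter than C8-N5, 1.85 Å, and C8-N5 and C2-N3 are about equally far along at the transition state of the methyl member.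

On C8 itself, the charge on C8 at the transition state of the 2-fluorophenyl member, -0.10 e, is more negative than that at the transition state of the methyl member, -0.06 e. At the other reacting atoms, the two members are about the same in the charge on C2, the charge on N3 and the charge on N5, all at the transition state.

The step ends at dinitrogen and a diene, `C=C/C=C/c1ccccc1F` in one case and `C=C/C=C/C` in the other. For these end points, the reaction energy in electronic energy between the separate, relaxed molecules of the two sides at ωB97M-V/def2-TZVP//B3LYP-D3(BJ)/def2-SVP in the gas phase for the 2-fluorophenyl member, -39.5 kcal/mol, is lower than that for the methyl member, -37.0 kcal/mol.

Does the C2-N3 distance at the transition state go along with the barrier here?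

In this pair the lower barrier in electronic energy above the reactant at its lowest located minimum at ωB97M-V/def2-TZVP//B3LYP-D3(BJ)/def2-SVP in the gas phase goes with the shorter C2-N3 distance at the transition state.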